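To the forecaster, the first thing to see in `[C@]12([C@H]([C@H]([C@@:4]([NH+:2]3CCCC3)(OCC(F)(F)F)[O-:5])[C@H](O2)C=C1)C(=O)O)COC(=O)C.[nH:10]1cccc[c:7]1=[O:9]>>[C@@H]1([C@@:4](OCC(F)(F)F)([OH:5])[N:2]2CCCC2)[C@H]2C=C[C@@](O2)(COC(C)=O)[C@H]1C(=O)O.[OH:9][c:7]1[n:10]cccc1` was a costly separation of charge across one carbon, with nothing to screen it. The step is a proton relay through 2-pyridone that turns a zwitterionic tetrahedral adduct into the neutral form. In the substrate, C4 carries the negatively charged O5, a trifluoroethoxy group and the positively charged nitrogen N2, which bears H2 and belongs to a five-membered ring. In the pyridone, N10 bears H10 and the neighbouring C7 bears O9. As drawn, O5-H10 and H2-O9 form, and N2-H2 and N10-H10 break.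

The forecaster judged O5 to be a very strong base, tempered somewhat by the trifluoroethoxy group. It thought the proton on N2 to be unusually acidic, since that nitrogen stood on a carbon bearing two oxygens. Neutralising both charges should release a great deal of energy, even after paying for the less favourable tautomer of the pyridone. The forecaster concluded that the step should be strongly downhill and the transition state early. The forecaster reasoned that close contacts between the two molecules would shorten the transfer distances and spare heavy-atom motion. It expected the barrier to be mainly the cost of coordinating the two proton motions. Both protons should move in one concerted but asynchronous event. The forecaster assumed that the transfer to O5 had the stronger driving force, so that proton should be the further along. O5-H10 should therefore be fairly short at the transition state. The proton moving from N2 to O9 should be slightly behind, but strong attraction to O9 should stretch N2-H2 clearly beyond a normal bond.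

Structures and energies were produced by a neural network potential, OrbMol v2. Counting starts at the minimum on the reactant side, in gas-phase electronic energy, save where noted; at the start of the path the molecules form a single complex. What does the whole step come to? The calculation returns a -1.8 kcal/mol reaction energy, from one end of the path to the other, with the products together as one complex. At this level, and from complex to complex, the step is less downhill than the forecaster expected. And how high is the climb? The computed step has a 5.6 kcal/mol barrier. The blind forecast of 2.0 kcal/mol for the barrier lies 3.6 kcal/mol under the calculated value. A single initial conformer stands behind the barrier.

Now the geometry, one picture after the other. On the reactant side, the optimised structure has an N2-H2 length of 1.04 Å at the path's reactant end and N10-H10 at 1.05 Å in the path's first minimum. On the product side, the computed structures have an O5-H10 separation of 0.99 Å in the path's last minimum and H2-O9 at 1.00 Å at the path's product end. The saddle point itself has N10-H10 of length 1.39 Å in the transition structure and H2-O9 at 1.48 Å at the saddle. GFN2-xTB gave the Wiberg bond orders. Around H10, the transition state shows O5-H10 with a bond order of 0.54 in the transition state beside N10-H10 with a bond order of 0.32. Around H2, the same structure shows N2-H2 with a bond order of 0.67 beside H2-O9 with a bond order of 0.21. Between heavy atoms, the calculation finds C4-O5 with a bond order of 1.12 and O9-C7 with a bond order of 1.38. On O5, the saddle point has an O5-H10 length of 1.12 Å in the transition state. The guess of 1.18 Å for O5-H10 is 0.06 Å longer than the calculated value. On N2, the saddle point geometry has N2-H2 at 1.11 Å in the transition state. The guess of 1.20 Å for N2-H2 is 0.09 Å longer than the calculated value. The potential mimics ωB97M-V in def2-TZVPD. To agree with DFT on steps of this kind, the energy of the saddle point was lowered by three tenths of a kcal/mol.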